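`C[CH:8]=[N+:7]=[N-:9].CC(C)N(C)[C:3]#[N:1]>>CC(C)N(C)[C:3]1=[N:1][N:9]=[N:7][C@@H:8]1C`

`[CH2:8]=[N+:7]=[N-:9].CC(C)N(C)[C:3]#[N:1]>>CC(C)N(C)[C:3]1=[N:1][N:9]=[N:7][CH2:8]1`

The pair shown is made of two reactions of a single class: from left to right as drawn, a 1,3-dipolar cycloaddition of a diazo compound to a cyano group each time.

The methyl member and the hydrogen member share one partner on the left-hand side: a cyano compound in which C3 is triple-bonded to N1 and also joined to an amino nitrogen bearing a methyl group and an isopropyl group. The other partner in each reaction is a diazo compound with the chain C8, N7, N9. C8 is double-bonded to N7, which carries the positive formal charge, and N7 is double-bonded to N9, which carries the negative formal charge. The right-hand side of each reaction is one molecule without formal charges, with a ring of five atoms: C3, N1, N9, N7 and C8. Two bonds stand there that the left-hand side lacks: C8-C3 and N9-N1. No link between two atoms is gone. C3-N1 drops to a double bond, and C8-N7 drops to a single bond. The one group that is changed is the group on C8, on both sides of the reaction: a methyl group in the methyl member, a hydrogen atom in the hydrogen member. It therefore sits directly on an atom whose bonds change.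

Lower means more negative or less positive, and a lower member is named only where the two differ by more than 1.0 kcal/mol; the four numbers rest on the structures optimised at B3LYP-D3(BJ)/def2-SVP, on which the harmonic frequencies are computed at the same level; the reaction energies compared come from the single level B3LYP-D3(BJ)/def2-SVP, for the gas phase; both reaction energies are defined alike: the difference between the separate, relaxed molecules of the two sides, with the left-hand side subtracted; in the free energies the temperature is 298.15 K and each molecule is an ideal gas at 1 atm; both reactions join two molecules into one; the entropy lost with the free motion of two molecules enters only the free energy, with a plus sign.

The methyl member's reaction energy in electronic energy amounts to -24.4 kcal/mol, the hydrogen member's to -23.2 kcal/mol, so that the methyl member lies 1.2 kcal/mol lower.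

In free energy, -5.6 kcal/mol is computed as the reaction energy of the methyl member, -6.6 kcal/mol as that of the hydrogen member: too close to call, the difference being 1.0 kcal/mol.

Run the hydrogen member's reaction forwards and the methyl member's backwards, on paper: the energy of that exchange is the hydrogen member's reaction energy less the methyl member's.

The shifts from electronic energy to free energy are +18.8 kcal/mol (the methyl member) and +16.6 kcal/mol (the hydrogen member); with its sign, the difference is +1.2 kcal/mol before and -1.0 kcal/mol after the change, 2.2 kcal/mol apart.

In this class, where 47 pairs of 39 reactions are counted, one reaction energy shifts by 17.2 kcal/mol and a pair's difference by 0.5 kcal/mol (median sizes); in eight pairs out of ten the difference changes by 1.3 kcal/mol at most; a lower member can be named in electronic energy in 38 pairs: in free energy the same member is lower in 29, the other in none, and the call is too close in 9; that count includes this pair.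

If the pair is a new one of this class, no correction is applied: the difference in electronic energy is taken over in free energy, and eight times out of ten that misses by 1.3 kcal/mol or less; of the 38 ranked pairs the ranking survives in 29; one reaction energy alone shifts by 17.2 kcal/mol in the median, at least double the 0.5 kcal/mol of a difference; the 1.3 kcal/mol reflects how the differences scatter, not how accurate the harmonic treatment is.

For this pair the rule is off by 2.2 kcal/mol, a miss outside the 1.3 kcal/mol that covers eight pairs in ten; in electronic energy the lower reaction energy belongs to the methyl member; in free energy the call is too close.

How often such an estimate holds was counted on some computed cases of the class; for further cases it may hold less often.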